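`[H]/[N:7]=[CH:4]/[C:6]1(C)O[CH:3]1O.[H][H]`

The forecaster pictured a six-membered cyclic transfer on seeing the structures: N7 would take one hydrogen, C3 would take the other, and the ring bond C3-C6 would open.

What can be read off the drawing is plain. The organic molecule has a three-membered ring of C3, C6 and an oxygen. C3 bears a hydroxyl group, C6 bears a methyl group and the imine carbon C4, and C4 is double-bonded to N7. C3-Ha and N7-Hb form, Hb-Ha and C3-C6 break, N7-C4 drops to a single bond and C6-C4 rises to a double bond.

The forecaster reasoned that the cost would lie first of all in Hb-Ha. It thought this strong bond would have to be stretched considerably before the new bonds could compensate. That cost should push the barrier above those of ordinary cycloadditions. The forecaster argued that C3-C6 would already be weakened and that its rupture would ease the carbon side of the transfer. It also reasoned that the hydroxyl group and the ring oxygen would support partial positive character at C3, so the hydrogen going to N7 should behave as a proton and the one going to C3 as a hydride. Such polarity should ease the transfer further. The forecaster expected a barrier clearly below those of unassisted hydrogen addition to simple dienes. The forecaster assumed that Hb-Ha would stretch only moderately because it would be the stiffer bond. The weakened C3-C6 should extend much further. The forecaster concluded that the transition state would be central.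

What has to be known before any of this can be judged? To begin with, which molecule is which: partner A is `[H][H]`, which bears Ha and Hb, and partner B is `[H]/[N:7]=[CH:4]/[C:6]1(C)O[CH:3]1O`, which bears C3, C4, C6 and N7. Does the path pause at an intermediate on the way? The calculation locates a saddle point with a single imaginary frequency of 1586i cm-1, and the path runs in one stage.

Next, how high is that saddle point? A figure needs a convention: barriers are counted from the separated molecules; unless something else is named they are given in electronic energy, in the gas phase, at ωB97M-V/def2-TZVP//B3LYP-D3(BJ)/def2-SVP. With the saddle point and the minima on both sides kept as optimised at B3LYP-D3(BJ)/def2-SVP, the barrier in electronic energy above the separated molecules in the gas phase comes to 57.4 kcal/mol at B3LYP-D3(BJ)/def2-SVP, 64.1 kcal/mol at M06-2X/def2-TZVP and 63.9 kcal/mol at ωB97M-V/def2-TZVP. The blind forecast of 38.0 kcal/mol for the barrier in electronic energy above the separated molecules at ωB97M-V/def2-TZVP//B3LYP-D3(BJ)/def2-SVP in the gas phase came out 25.9 kcal/mol too low.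

How is the climb shared out between the two molecules? The 25.3 kcal/mol of electronic energy to distort partner A, the 43.1 kcal/mol of electronic energy to distort partner B and the electronic interaction energy of -11.0 kcal/mol between them add up to the barrier of 57.4 kcal/mol in electronic energy above the separated molecules at B3LYP-D3(BJ)/def2-SVP in the gas phase. The electronic distortion energy of partner B at B3LYP-D3(BJ)/def2-SVP in the gas phase, 43.1 kcal/mol, is larger than that of partner A, 25.3 kcal/mol. At this level, the forecaster's guess that the cost would lie first of all in Hb-Ha does not hold. Which pair of frontier orbitals lies closer in energy? The gap from the HOMO of partner B to the LUMO of partner A at B3LYP-D3(BJ)/def2-SVP, 9.1 eV, is smaller than the gap from the HOMO of partner A to the LUMO of partner B at B3LYP-D3(BJ)/def2-SVP, 10.9 eV.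

Now the geometry, bond by bond. What does Hb-Ha do? Starting from an Hb-Ha distance of 0.76 Å at the reactant end of the path, the optimised path reaches an Hb-Ha distance of 1.10 Å at the transition state. The forecast of 1.05 Å for Hb-Ha came out 0.05 Å too short, which counts as a hit.

The same question goes to the ring bond. The computed path takes it from a C3-C6 distance of 1.49 Å at the reactant end of the path to a C3-C6 distance of 1.73 Å at the transition state. The forecast of 2.05 Å for C3-C6 came out 0.32 Å too long.

Where do the two hydrogens stand at that moment? The optimised saddle point has a C3-Ha distance of 1.58 Å and an N7-Hb distance of 1.22 Å. For comparison, the path ends with a C3-Ha distance of 1.10 Å at the product end of the path and an N7-Hb distance of 1.02 Å.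

Which bonds carry the motion across the saddle point? Of the stretching of the four forming and breaking bonds in the imaginary mode, Hb-Ha makes up 53%, and of the stretching of the four forming and breaking bonds in the imaginary mode, C3-C6 makes up 1%.

Distances need a companion measure of bonding: the charges are IAO charges and the bond orders are of Wiberg's kind, in the IAO basis, at B3LYP-D3(BJ)/def2-SVP. Among the forming bonds the calculation has C3-Ha with a bond order of 0.39 at the transition state and N7-Hb with a bond order of 0.57. The two bonds on their way out show Hb-Ha with a bond order of 0.35 and C3-C6 with a bond order of 0.51. The pair that change in order show N7-C4 with a bond order of 1.41 and C6-C4 with a bond order of 1.30.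

Set against each bond's whole change, what do these values amount to? Hb-Ha stands at 65% of its change in bond order, and N7-Hb stands at 62% of its change in bond order. C3-Ha stands at 41% of its change in bond order, and C3-C6 stands at 44% of its change in bond order. The four forming and breaking bonds have made 53% of their change in bond order on average. The blind forecast that the transition state would be central holds: the transition state is central.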